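`C[c:6]1[cH:8][cH:2]c(=O)o[cH:4]1.c1csc([C:3]#[CH:7])c1>>C[C:6]1=[CH:8][C@@H:2]2C(=O)O[C@H:4]1[CH:7]=[C:3]2c1cccs1`

`C[c:6]1[cH:8][cH:2]c(=O)o[cH:4]1.FC(F)(F)[C:3]#[CH:7]>>C[C:6]1=[CH:8][C@@H:2]2C(=O)O[C@H:4]1[CH:7]=[C:3]2C(F)(F)F`

The pair shown is made of two reactions of a single class: each time, from left to right as drawn, a Diels-Alder reaction of a 2-pyrone with an alkyne.

In the 2-thienyl member and the trifluoromethyl member alike, the left-hand side holds the same pyrone: a ring of five carbons and one oxygen, with a carbonyl group on the carbon beside the ring oxygen and a methyl group on C6. Beside it stands an alkyne, with C3 and C7 joined by a triple bond and a hydrogen on C7. The right-hand side of each reaction is one bridged molecule. It has two bonds that the left-hand side lacks: C2-C3 and C4-C7. C2 is the pyrone carbon beside the carbonyl carbon, and C4 is the pyrone carbon beside the ring oxygen. No link between two atoms is gone, but the drawing changes elsewhere: C3-C7 is a double bond on the right-hand side, C2-C8 and C6-C4 each drop to a single bond, and C8-C6 rises to a double bond. A new carbon ring runs through C2, C3, C7, C4, C6 and C8, and the carbonyl carbon and the ring oxygen bridge C2 and C4.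

The one group that is changed sits on C3. In the 2-thienyl member it is a five-membered ring with one sulfur, attached through the carbon beside that sulfur; in the trifluoromethyl member it is a carbon bearing three fluorines. On each side it stands directly on C3, an atom whose bonds change: on the left on the alkyne carbon, on the right on the ring carbon joined to C2 and doubly bonded to C7.

Structures are not part of the comparison: reactants and products are those optimised at B3LYP-D3(BJ)/def2-SVP for both levels; lower means further towards the negative; at 1.0 kcal/mol or less apart, two reaction energies are too close to call; neither the kind of energy nor the medium changes: each number is an electronic reaction energy in the gas phase; for both members the reaction energy is taken between the separate, relaxed molecules of the two sides, right-hand side less left-hand side.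

At B3LYP-D3(BJ)/def2-SVP the reaction energy of the 2-thienyl member is -39.8 kcal/mol and that of the trifluoromethyl member -45.9 kcal/mol: a difference of 6.1 kcal/mol, and the trifluoromethyl member lies lower.

The reaction energies at B3LYP-D3(BJ)/def2-TZVP are -33.2 kcal/mol (the 2-thienyl member) and -38.6 kcal/mol (the trifluoromethyl member); the two differ by 5.4 kcal/mol, with the trifluoromethyl member the lower.

The trifluoromethyl member's reaction energy less the 2-thienyl member's equals the energy of an exchange on paper, in which the trifluoromethyl member's reaction runs forwards and the 2-thienyl member's backwards.

On going from B3LYP-D3(BJ)/def2-SVP to B3LYP-D3(BJ)/def2-TZVP the reaction energy of the 2-thienyl member shifts by +6.6 kcal/mol, the one of the trifluoromethyl member by +7.3 kcal/mol; the difference was -6.1 kcal/mol and becomes -5.4 kcal/mol: a change of 0.7 kcal/mol.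

From 320 reactions of this class 550 pairs were formed and counted: a pair's difference changes by a median of 0.6 kcal/mol, against 7.0 kcal/mol for a reaction energy alone, both as sizes; in eight pairs out of ten the change is 1.0 kcal/mol or less; 430 pairs can be ranked at B3LYP-D3(BJ)/def2-SVP, and at B3LYP-D3(BJ)/def2-TZVP the ranking is unchanged in 391, reversed in none and lost, as too close, in 39; this pair is one of the pairs counted for the class.

Given a further pair from this class, estimate the difference at B3LYP-D3(BJ)/def2-TZVP by the one at B3LYP-D3(BJ)/def2-SVP; eight times out of ten the two lie within 1.0 kcal/mol; the lower member stays the lower in 391 of 430 pairs that can be ranked; single reaction energies are shifted at least twice as much, 7.0 kcal/mol against 0.6 kcal/mol in the median; what is measured is the change of level, not the error of either level.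

This pair: a change of 0.7 kcal/mol in the difference, within the 1.0 kcal/mol that covers eight pairs in ten; at B3LYP-D3(BJ)/def2-SVP as at B3LYP-D3(BJ)/def2-TZVP, the lower reaction energy belongs to the trifluoromethyl member.

How often such an estimate holds was counted on some computed cases of the class; for further cases it may hold less often.

The reaction energies are better taken from ωB97M-V/def2-TZVP, which on the same geometries gives -41.7 kcal/mol for the 2-thienyl member and -47.7 kcal/mol for the trifluoromethyl member.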